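Which bonds have to be made and broken, by their atom labels? Read them off the reaction: `C/[N+:8]([O-:2])=[CH:3]/c1ccccc1Cl.C[C:5]#[CH:1]>>C[N:8]1[O:2][C:5](C)=[CH:1][C@H:3]1c1ccccc1Cl`. The step drawn here, read from left to right, is a 1,3-dipolar cycloaddition of a nitrone to an alkyne.

Start with the nitrone on the left. N8 carries the positive charge and a methyl group, and it is double-bonded to C3. O2, bonded to N8, carries the negative charge. C3 bears one hydrogen and a phenyl ring with a chlorine on the ring carbon next to the point of attachment. The alkyne is propyne: C1 is its end carbon with a hydrogen, and C5 carries the methyl group.

What has to be made? Two bonds form: C3-C1, to the hydrogen-bearing end of the alkyne, and O2-C5, to its methyl-bearing end. And what has to be broken? No atom leaves its partner here: C3-N8 drops to a single bond, and the triple bond C1-C5 drops to a double bond. What do you get on the right? A five-membered ring of N8, O2, C5, C1 and C3 with no formal charges, and C3 is now a stereocentre, drawn with one configuration.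

The barriers told here are electronic energies, all at B3LYP-D3(BJ)/def2-SVP; a barrier is counted from the separated molecules; the geometries are those optimised in the gas phase, and a solvent model enters by single-point energies on them. For this step a barrier of 10.7 kcal/mol in the gas phase stands beside one of 12.8 kcal/mol in a conductor-like polarizable continuum model of toluene; that makes a shift of +2.1 kcal/mol. Looking at all 474 counted steps of this class, eight of ten shifts lie from +1.3 kcal/mol to +2.7 kcal/mol, around a median of +2.1 kcal/mol; this step is one of the counted; it lies within that span. For a further step that belongs to this class, its barrier in the gas phase plus 2.1 kcal/mol stands for the one in the conductor-like model of toluene, plus or minus 0.8 kcal/mol (so far does the span reach from its median); the margin is on the shift alone, not on how true the continuum model is. For the step at hand, 10.7 kcal/mol plus 2.1 kcal/mol gives 12.8 kcal/mol, the very value computed in the conductor-like model of toluene, to the tenth; the barrier in the gas phase, left as it is, lies 2.1 kcal/mol from the value computed in the conductor-like model of toluene.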